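Both paths start from the same two molecules, and both end in the same kind of ring. One molecule is the ylide `C/[N+:9]([CH2-:3])=[CH:8]/[C:6](C)=O`: nitrogen N9 carries a methyl group and stands between a bare methylene end, C3, and C8, a carbon that bears the acetyl group through C6. The other is the terminal alkyne `c1cc(C[C:7]#[CH:4])co1`: C4 carries a hydrogen, and C7 carries the methylene arm to the furan ring.

Read as drawn, the job is plain. The two ends of the ylide, C3 and C8, each take one alkyne carbon, in one reaction step. Each product is a five-membered ring holding one nitrogen, with the old triple bond left as a ring double bond and the old C8-N9 double bond as a single bond, and the furan ring stays as drawn.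

The fork is the pairing of ends with alkyne carbons. One route is the substituted carbon at substituted carbon path, `C/[N+:9]([CH2-:3])=[CH:8]/[C:6](C)=O.c1cc(C[C:7]#[CH:4])co1>>C[N:9]1[CH2:3][CH:4]=[C:7](Cc2ccoc2)[C@H:8]1[C:6](C)=O`: C8-C7 forms and C3-C4 forms, and the product is `C[C:6](=O)[C@@H:8]1[C:7](Cc2ccoc2)=[CH:4][CH2:3][N:9]1C`. There C7, with its furan arm, is bonded directly to C8, with its acetyl group. The other route is the substituted carbon at unsubstituted carbon path, `C/[N+:9]([CH2-:3])=[CH:8]/[C:6](C)=O.c1cc(C[C:7]#[CH:4])co1>>C[N:9]1[CH2:3][C:7](Cc2ccoc2)=[CH:4][C@@H:8]1[C:6](C)=O`: C8-C4 forms and C3-C7 forms, and the product is `C[C:6](=O)[C@H:8]1[CH:4]=[C:7](Cc2ccoc2)[CH2:3][N:9]1C`. There C4, still carrying its hydrogen, is the ring atom between C7 and C8.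

That leaves three things a chemist planning this ring wants to know. How far have the new bonds come at each transition state? How high is each barrier? Does the calculation separate the two routes?

Both transition states are s-cis at the carbonyl group on C8. To gauge the new bonds, the bond orders are of Wiberg's kind, in the IAO basis, at B3LYP-D3(BJ)/def2-SVP. Take the route joining C8 to C7. C8-C7 has covered 18% of the way to its product bond order at the transition state of the substituted carbon at substituted carbon path, and C3-C4 has covered 29% of the way to its product bond order. Now the route joining C8 to C4. C8-C4 has covered 20% of the way to its product bond order at the transition state of the substituted carbon at unsubstituted carbon path, and C3-C7 has covered 28% of the way to its product bond order.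

Now for the heights, and one convention covers them: unless the sentence names something else, read every energy as electronic energy at ωB97M-V/def2-TZVP on geometries from B3LYP-D3(BJ)/def2-SVP in the gas phase and every barrier as measured from the separated molecules. Set side by side, the barrier in electronic energy above the separated molecules at ωB97M-V/def2-TZVP//B3LYP-D3(BJ)/def2-SVP in the gas phase on the substituted carbon at unsubstituted carbon path, 5.3 kcal/mol, and that on the substituted carbon at substituted carbon path, 4.6 kcal/mol, are about the same. Put as a gap, the barrier in electronic energy above the separated molecules at ωB97M-V/def2-TZVP//B3LYP-D3(BJ)/def2-SVP in the gas phase of the substituted carbon at substituted carbon path and that of the substituted carbon at unsubstituted carbon path lie 0.7 kcal/mol apart, which counts as about the same. The substituted carbon at substituted carbon path and the substituted carbon at unsubstituted carbon path lie too close to name a winner.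

Where do the two saddle points stand on the way from molecules to ring? The transition state is early in both paths. How much of the bond making has happened there on each route? The mean share of their change in bond order that the two forming bonds have made at the transition state of the substituted carbon at unsubstituted carbon path, 24%, and that at the transition state of the substituted carbon at substituted carbon path, 23%, are about the same. Within each route, how evenly do the two new bonds come on? The synchronicity at the transition state of the substituted carbon at substituted carbon path, 0.76, is smaller than that at the transition state of the substituted carbon at unsubstituted carbon path, 0.83.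

How do the two products compare in energy? The reaction energy in electronic energy between the separate, relaxed molecules of the two sides at ωB97M-V/def2-TZVP//B3LYP-D3(BJ)/def2-SVP in the gas phase on the substituted carbon at unsubstituted carbon path, -72.7 kcal/mol, and that on the substituted carbon at substituted carbon path, -73.4 kcal/mol, are about the same. Finally, the pair of barriers comes once more from the geometry calculation itself: the barrier in electronic energy above the separated molecules at B3LYP-D3(BJ)/def2-SVP in the gas phase on the substituted carbon at unsubstituted carbon path, 1.9 kcal/mol, is higher than that on the substituted carbon at substituted carbon path, 0.6 kcal/mol.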